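`c1coc(C[N:4]2CCCC2)c1.[CH3:3][Br:2]`

Read as drawn, N4 is a tertiary amine nitrogen: it belongs to a saturated five-membered ring and carries a methylene arm, and that arm ends at the ring carbon next to the oxygen of a furan. In the other partner, C3 is a methyl carbon that carries three hydrogens and Br2. The step is drawn as `c1coc(C[N:4]2CCCC2)c1.[CH3:3][Br:2]>>c1coc(C[N+:4]2([CH3:3])CCCC2)c1.[Br-:2]`. As drawn, from left to right, this step is a Menshutkin reaction (an amine with an alkyl halide). One bond forms, N4-C3, and one breaks, C3-Br2; on the product side N4 bears a formal positive charge and Br2 stands apart as bromide.

The forecaster expected the two bond changes to be coupled, so that the displacement at C3 should run in a single stage with no intermediate on either side of the transition state. The forecaster reasoned that N4 should be a good nucleophile and that bromide should be a good leaving group. It reasoned that C3 should be the easiest kind of carbon to attack. The forecaster expected the medium to stabilise the growing separation of charge. From these points the forecaster inferred a figure for the barrier above the complex of the two partners. The forecaster expected a late transition state, because products with separated charges should cost energy. It reasoned that C3-Br2 should be the first to change and that N4-C3 should trail it, since N4 could approach closely only once Br2 had started to move away.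

In the calculation, energies are given in electronic energy at B3LYP-D3(BJ)/ma-def2-SVP (with p functions on hydrogen) in a conductor-like polarizable continuum model of acetonitrile, unless something else is named, and a barrier is counted from the complex of the two partners; the geometries were optimised in that medium too. By bond order is meant the Wiberg bond order in the IAO basis, by charge the IAO charge.

Where on the path does the transition state lie? The transition state lies at 36% of the stretch of the path in which the bonds change. On where the saddle point stands, the blind forecast that the transition state would be late does not hold: judged by how far the bond changes have come, the transition state is early.

How high is that saddle point? The calculation gives a 6.8 kcal/mol barrier in electronic energy above the complex of the two partners at B3LYP-D3(BJ)/ma-def2-SVP (with p functions on hydrogen) in a conductor-like polarizable continuum model of acetonitrile. Beside it stands an 11.7 kcal/mol barrier in electronic energy above the complex of the two partners at ωB97M-V/def2-TZVP//B3LYP-D3(BJ)/ma-def2-SVP (with p functions on hydrogen) in a conductor-like polarizable continuum model of acetonitrile. For the barrier, the blind forecast of 22.0 kcal/mol for the barrier in electronic energy above the complex of the two partners at B3LYP-D3(BJ)/ma-def2-SVP (with p functions on hydrogen) in a conductor-like polarizable continuum model of acetonitrile lies 15.2 kcal/mol over the calculated value.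

Now N4-C3 and C3-Br2 on the far side of the saddle point: 48% into the stretch of the path in which the bonds change, the electronic energy at B3LYP-D3(BJ)/ma-def2-SVP (with p functions on hydrogen) in a conductor-like polarizable continuum model of acetonitrile stands at 5.5 kcal/mol above the complex of the two partners; N4-C3 is 2.12 Å long (bond order 0.43), C3-Br2 is 2.44 Å long (0.45). As to the shape of the path, the blind forecast that the path would run in one stage holds: along the path the bonds change in one stage. The forecast that C3-Br2 would change before N4-C3 along the path stays open: the calculation does not settle it.

The same two bonds again, toward the close of the stretch: 94% into the stretch of the path in which the bonds change, the electronic energy at B3LYP-D3(BJ)/ma-def2-SVP (with p functions on hydrogen) in a conductor-like polarizable continuum model of acetonitrile stands at 19.3 kcal/mol below the complex of the two partners; N4-C3 is 1.63 Å long (bond order 0.86), C3-Br2 is 2.84 Å long (0.06). The point at 94% of that stretch is not the path's end: its energy stands 10.9 kcal/mol above the minimum at the product end of the path. The step has a reaction energy of -30.2 kcal/mol in electronic energy between the minima at the two ends of the path at B3LYP-D3(BJ)/ma-def2-SVP (with p functions on hydrogen) in a conductor-like polarizable continuum model of acetonitrile. The forecaster's expectation that the products with separated charges would cost energy does not hold at this level.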